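If I swap the methyl group on the sulfonyl sulfur for a 4-methoxyphenyl group, what happens to the ring closure at the cyano group?

Let us begin with what stays the same. Both reactions use the same partner, `[CH2:5]=[N+:2]=[N-:3]`, and in both it meets a cyano group carried by a sulfonyl sulfur. Here is the 4-methoxyphenyl member as drawn: `[CH2:5]=[N+:2]=[N-:3].COc1ccc(S(=O)(=O)[C:8]#[N:1])cc1>>COc1ccc(S(=O)(=O)[C:8]2=[N:1][N:3]=[N:2][CH2:5]2)cc1`. The methyl member has the same reacting atoms with the same labels. C5 bonds to C8, N3 bonds to N1, and a ring of five atoms closes, made of C8, N1, N3, N2 and C5. Two bonds form, C5-C8 and N3-N1, while C5-N2 drops to a single bond and C8-N1 drops from a triple to a double bond.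

Now the one change. The varied group stands on the sulfur. That sulfur is joined to C8, an atom that gains a bond, and the group itself sits one atom away from C8. Three questions are open. How high is the barrier in each member? What do the two new bonds look like at each transition state? Where does each step end?

Take the energy question. Barriers are counted from the separated molecules; unless something else is named they are given in electronic energy, in the gas phase, at ωB97M-V/def2-TZVP//B3LYP-D3(BJ)/def2-SVP. Side by side, from the methyl member to the 4-methoxyphenyl member the barrier in electronic energy above the separated molecules at ωB97M-V/def2-TZVP//B3LYP-D3(BJ)/def2-SVP in the gas phase goes up by 2.4 kcal/mol, from 4.9 kcal/mol to 7.3 kcal/mol.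

Next come the transition states, one new bond at a time. Bond orders are Wiberg bond orders in the IAO basis, at B3LYP-D3(BJ)/def2-SVP. C8 is the atom beside the sulfur. The bond to ask about now is C5-C8. The optimised structures show C5-C8 at 1.98 Å and N3-N1 at 2.62 Å at the transition state of the methyl member, and C5-C8 at 1.98 Å and N3-N1 at 2.58 Å at the transition state of the 4-methoxyphenyl member. Set beside each other, the two members are about the same in the C5-C8 distance, the mean share of their change in bond order that the two forming bonds have made and the synchronicity, all at the transition state.

Turn then to N3-N1, the bond joining a nitrogen of the partner to the nitrogen of the cyano group. N3-N1 at the transition state of the methyl member, 2.62 Å, is longer than that bond at the transition state of the 4-methoxyphenyl member, 2.58 Å.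

Which of the two new bonds has come further in each member? C5-C8 is further along than N3-N1 at the transition state of the methyl member, and at the transition state of the 4-methoxyphenyl member, C5-C8 is further along than N3-N1. Along the reaction path, the transition state is early in both members.

Where does each step end? For the closed ring, the reaction energy in electronic energy between the separate, relaxed molecules of the two sides at ωB97M-V/def2-TZVP//B3LYP-D3(BJ)/def2-SVP in the gas phase for the 4-methoxyphenyl member, -23.9 kcal/mol, is higher than that for the methyl member, -25.5 kcal/mol.

The two barriers can also be read with the method used for the geometries. The barrier in electronic energy above the separated molecules at B3LYP-D3(BJ)/def2-SVP in the gas phase for the methyl member, -0.9 kcal/mol, is lower than that for the 4-methoxyphenyl member, 1.5 kcal/mol.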